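`C[C:8]1=[C:1](c2ccoc2)[N:7](C)[C:9](=[O:3])[C:2]1=O`

Let us read this molecule together before we ask it to do anything. The reactant is built on a five-membered ring with one nitrogen in it. N7 carries a methyl group and is bonded to C1 and to the carbonyl carbon C9. C1 carries a furyl group and is joined by a double bond to C8, which carries a second methyl group. C2 is also a carbonyl carbon, bonded to C8 on one side and to C9 on the other. So you have two carbonyl groups side by side in the ring, and C9 with its oxygen O3 sits between N7 and C2.

Here is the step as drawn: `C[C:8]1=[C:1](c2ccoc2)[N:7](C)[C:9](=[O:3])[C:2]1=O>>C[C:8](/[C:1](c1ccoc1)=[N:7]/C)=[C:2]=O.[C-:9]#[O+:3]`.

As drawn, from left to right, this step is a loss of carbon monoxide from a pyrrole-2,3-dione to an imidoylketene.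

Which bonds have to change? Compare the two sides. N7-C9 breaks and C9-C2 breaks, so C9 leaves the ring with O3 as carbon monoxide. C9-O3 rises to a triple bond. In the open chain, N7-C1 rises to a double bond, C2-C8 rises to a double bond, and C8-C1 drops to a single bond. The chain has an imine joined directly to a ketene.

What would you expect from the structures alone? The forecaster reasoned that C9-C2 would be intrinsically weak, since it links two electron-poor carbonyl carbons. It thought that stretching this bond would let the C2 carbonyl start turning into the ketene. N7-C9 was expected to be harder to stretch, since the nitrogen lone pair should strengthen that amide bond by donating into the C9 carbonyl. The forecaster argued that this bond would resist until the lone pair could turn toward C1 to build the imine. It therefore expected C9-C2 to change earlier than N7-C9. The forecaster pictured one bond mostly broken at the saddle and the other only partly stretched, and it concluded that the transition state would sit in the middle of the path. For the height, it reasoned that two sigma bonds would have to loosen around a single carbon. It thought the furyl and methyl groups would lower that cost somewhat. The forecaster assumed the path would run as one continuous stage.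

Now let the calculation take over, and walk along the path. Before any energy, the convention: barriers are counted from the minimum at the reactant end of the path; unless something else is named they are given in electronic energy, in the gas phase, at B3LYP-D3(BJ)/def2-SVP. And for the bonds, bond orders are Wiberg bond orders in the IAO basis and charges are IAO charges.

Watch what holds C9 to the ring, the two bonds N7-C9 and C9-C2. 51% into the stretch of the path in which the bonds change, the electronic energy at B3LYP-D3(BJ)/def2-SVP in the gas phase stands at 51.2 kcal/mol above the minimum at the reactant end of the path; N7-C9 is 2.02 Å long (bond order 0.38), C9-C2 is 2.19 Å long (0.31).

Where is the top of the climb? The transition state comes at 58% of the stretch of the path in which the bonds change.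

How high is that top? The calculation gives a 51.7 kcal/mol barrier in electronic energy above the minimum at the reactant end of the path at B3LYP-D3(BJ)/def2-SVP in the gas phase. Beside it stands a 48.0 kcal/mol barrier in electronic energy above the minimum at the reactant end of the path at ωB97M-V/def2-TZVP//B3LYP-D3(BJ)/def2-SVP in the gas phase.

On the height, the blind forecast of 32.0 kcal/mol for the barrier in electronic energy above the minimum at the reactant end of the path at B3LYP-D3(BJ)/def2-SVP in the gas phase was 19.7 kcal/mol too low. For the position of the saddle, the blind forecast that the transition state would be central does not hold: judged by how far the bond changes have come, the transition state is late.

Do the two bonds on C9 change together, or one after the other? Take each on its own. N7-C9 is half changed at 38% of the stretch of the path in which the bonds change, and C9-C2 is half changed at 41% of that stretch. Concerning the sequence, the blind forecast that C9-C2 would change before N7-C9 along the path stays open: the calculation does not settle it. The forecast that the path would run in one stage holds: the path runs in one stage.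

Now step past the top and look at the same two bonds again. 75% into the stretch of the path in which the bonds change, the electronic energy at B3LYP-D3(BJ)/def2-SVP in the gas phase stands at 50.5 kcal/mol above the minimum at the reactant end of the path; N7-C9 is 2.28 Å long (bond order 0.20), C9-C2 is 2.52 Å long (0.10). At 75% of that stretch the path is not yet at its end: the energy there lies 7.5 kcal/mol above the minimum at the product end of the path. The calculation finds a reaction energy in electronic energy between the minima at the two ends of the path at B3LYP-D3(BJ)/def2-SVP in the gas phase that comes to 43.0 kcal/mol. On the same geometries the more reliable ωB97M-V/def2-TZVP gives this step a reaction energy of +33.0 kcal/mol.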